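I begin with the drawn reactant, `[CH2:7]=[CH:8]C(=[OH+])/[CH:6]=[CH:1]/C`. The carbonyl carbon carries a protonated oxygen, and the positive charge stands there as drawn. That carbon has two unsaturated arms. On one side sits C6, double-bonded to C1, and C1 bears the methyl group. On the other side sits C8, double-bonded to the methylene end C7. C1 and C7 are the outer ends of the two arms. The step joins them: C7-C1 forms. C6-C1 drops to a single bond. C7-C8 drops to a single bond. The product is `C[C@@H:1]1[CH:6]=C(O)[CH+:8][CH2:7]1`, and a five-membered ring is drawn in it. Its oxygen is now a hydroxyl group on a ring double bond. The positive charge is drawn on C8. I have one step and one saddle point to think about.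

Three questions, then. How high is that saddle point? What happens to the number when I change the kind of energy? What happens when I change the level?

I need a convention before I quote anything. What follows is electronic energy at ωB97M-V/def2-TZVP on geometries from B3LYP-D3(BJ)/def2-SVP in the gas phase wherever nothing else is named, with each barrier counted from the reactant at its lowest located minimum. The step costs a 21.6 kcal/mol barrier in electronic energy above the reactant at its lowest located minimum at ωB97M-V/def2-TZVP//B3LYP-D3(BJ)/def2-SVP in the gas phase.

Now I change the kind of energy, one term at a time. With zero-point energy included, the step shows a 20.9 kcal/mol barrier in electronic energy with zero-point energy above the reactant at its lowest located minimum at ωB97M-V/def2-TZVP//B3LYP-D3(BJ)/def2-SVP in the gas phase. Going from electronic energy to electronic energy with zero-point energy at B3LYP-D3(BJ)/def2-SVP in the gas phase moves the barrier, counted from the reactant at its lowest located minimum, by 0.7 kcal/mol, which counts as about the same.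

I take the next kind. For this step the calculation finds a 20.2 kcal/mol barrier in enthalpy above the reactant at its lowest located minimum at ωB97M-V/def2-TZVP//B3LYP-D3(BJ)/def2-SVP in the gas phase. The enthalpy of activation is the heat taken up at constant pressure on going from the reactant to the saddle point. Going from electronic energy to enthalpy at B3LYP-D3(BJ)/def2-SVP in the gas phase lowers the barrier, counted from the reactant at its lowest located minimum, by 1.4 kcal/mol.

Free energy comes after that. In the harmonic treatment I write down a 22.1 kcal/mol barrier in free energy (harmonic, 1 atm) above the reactant at its lowest located minimum at ωB97M-V/def2-TZVP//B3LYP-D3(BJ)/def2-SVP in the gas phase. Going from electronic energy to free energy (harmonic, 1 atm) at B3LYP-D3(BJ)/def2-SVP in the gas phase moves the barrier, counted from the reactant at its lowest located minimum, by 0.5 kcal/mol, which counts as about the same. Treating the low modes after Grimme, I reach a 21.9 kcal/mol barrier in free energy (low modes after Grimme, 1 atm) above the reactant at its lowest located minimum at ωB97M-V/def2-TZVP//B3LYP-D3(BJ)/def2-SVP in the gas phase. Then I switch the standard state and note a 22.1 kcal/mol barrier in free energy (harmonic, 1 M) above the reactant at its lowest located minimum at ωB97M-V/def2-TZVP//B3LYP-D3(BJ)/def2-SVP in the gas phase, along with a 21.9 kcal/mol barrier in free energy (low modes after Grimme, 1 M) above the reactant at its lowest located minimum at ωB97M-V/def2-TZVP//B3LYP-D3(BJ)/def2-SVP in the gas phase.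

That settles the kinds of energy, so I turn to the level. I hold the structures still. Keeping the structures of the saddle point and of the minima on both sides as B3LYP-D3(BJ)/def2-SVP gave them, the barrier in electronic energy above the reactant at its lowest located minimum in the gas phase is 23.7 kcal/mol at B3LYP-D3(BJ)/def2-SVP, 23.5 kcal/mol at B3LYP-D3(BJ)/def2-TZVP, 20.5 kcal/mol at PBE0-D3(BJ)/def2-SVP and 21.6 kcal/mol at ωB97M-V/def2-TZVP. I compare each with the level of the geometry itself. Going from B3LYP-D3(BJ)/def2-SVP to B3LYP-D3(BJ)/def2-TZVP//B3LYP-D3(BJ)/def2-SVP, in electronic energy in the gas phase, moves the barrier, counted from the reactant at its lowest located minimum, by 0.3 kcal/mol, which counts as about the same. Going from B3LYP-D3(BJ)/def2-SVP to PBE0-D3(BJ)/def2-SVP//B3LYP-D3(BJ)/def2-SVP, in electronic energy in the gas phase, lowers the barrier, counted from the reactant at its lowest located minimum, by 3.3 kcal/mol.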